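Look at the two molecules and begin with what sits on the reacting atoms. In `CC[N:4]=[N+:9]=[N-:7]` you have a chain of three nitrogens. N4 carries the ethyl group, N9 in the middle carries the formal plus charge, and N7 at the open end carries the formal minus charge and nothing else. Now the other partner, `COC(=O)OC[C:3]#[CH:8]`. Its triple bond joins C3 and C8. C8 is the chain end and carries one hydrogen. C3 carries a methylene group, and that methylene leads through an oxygen to the carbonate group. So each end of the triple bond has a different neighbour, and the same is true of the two outer nitrogens.

Here is the whole step, as drawn: `CC[N:4]=[N+:9]=[N-:7].COC(=O)OC[C:3]#[CH:8]>>CC[n:4]1[n:9][n:7][cH:8][c:3]1COC(=O)OC`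

The step drawn here, read from left to right, is a 1,3-dipolar cycloaddition of an azide to an alkyne.

Read the right-hand side against the left. N4-C3 forms, and N7-C8 forms. These are the two new bonds, and they tie the two molecules together. The right-hand side holds a ring of five atoms. In it, N4 and C3 are neighbours, so the ethyl group and the methylene group stand on adjacent atoms, and C8 keeps its hydrogen.

Two things stay open, and the structures alone leave them open: where the transition state lies on the path and how high it stands. Take the conventions now: the level is B3LYP-D3(BJ)/def2-SVP in the gas phase and the energies are given in electronic energy, unless something else is named; a barrier is counted from the complex of the two partners. Bond orders are Wiberg bond orders in the IAO basis.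

Put your eye on N4 and C3, and on N7 and C8: at 2% of the stretch of the path in which the bonds change the electronic energy at B3LYP-D3(BJ)/def2-SVP in the gas phase is 12.0 kcal/mol above the complex of the two partners, with N4-C3 at 2.48 Å (bond order 0.07), N7-C8 at 2.50 Å (0.07).

Where does the transition state lie? The transition state is reached at 30% of the stretch of the path in which the bonds change.

How high is it? The calculation finds a barrier above the complex of the two partners, in electronic energy at B3LYP-D3(BJ)/def2-SVP in the gas phase that comes to 19.2 kcal/mol. Beside it stands a barrier above the complex of the two partners, in electronic energy at ωB97M-V/def2-TZVP//B3LYP-D3(BJ)/def2-SVP in the gas phase that comes to 22.8 kcal/mol.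

How far have the two forming bonds come there? Early or late is judged here by the bond orders: on average the two forming bonds have come 22% of their way at the transition state (early under 40%, late over 60%), which makes it early; the place on the way, in per cent of the stretch, is a second measure.

The path runs in one stage.

Now turn to N4-C3 and N7-C8 again: at 97% of the stretch of the path in which the bonds change the electronic energy at B3LYP-D3(BJ)/def2-SVP in the gas phase is 55.4 kcal/mol below the complex of the two partners, with N4-C3 at 1.45 Å (bond order 1.17), N7-C8 at 1.40 Å (1.28).

The point at 97% of that stretch is not the path's end: its energy stands 15.1 kcal/mol above the minimum at the product end of the path. The calculation then gives a -70.5 kcal/mol reaction energy between the minima at the two ends of the path, in electronic energy at B3LYP-D3(BJ)/def2-SVP in the gas phase.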